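Reading `Fc1cccc(C[S:8][O:7][CH2:6][C:9]#[CH:2])c1>>Fc1cccc(C[S@:8]([CH:2]=[C:9]=[CH2:6])=[O:7])c1` from the left, S8 carries a benzyl group with a fluorine on its ring, and its other neighbour is O7. O7 links S8 to the methylene carbon C6. C6 sits on the alkyne carbon C9, and C9 is triple-bonded to C2, the alkyne end that bears one hydrogen. On the right-hand side, S8 is bonded to C2, and O7 is bonded to S8 alone, drawn as a double bond. So C2-S8 forms and C6-O7 breaks. C2, C9 and C6 are drawn as an allene with C6 as its methylene end, and S8 keeps its benzyl group.

The step drawn here, read from left to right, is a [2,3]-sigmatropic rearrangement of a propargylic sulfenate to an allenyl sulfoxide.

The forecaster reasoned that a weak sulfur-oxygen single bond would give way to a very stable sulfoxide bond, and it expected a strong driving force. The forecaster expected a low barrier for a cyclic step of this kind. The forecaster argued that a strongly exothermic step should have a transition state close to the reactant, and it concluded that the position would be early. The forecaster thought the weak carbon-oxygen bond should give way before the new sulfur-carbon bond forms. The forecaster expected a single passage over one transition state, with no intermediate on the way.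

Now the calculation. Unless something else is named, an energy here is an electronic energy at B3LYP-D3(BJ)/def2-SVP in the gas phase, and a barrier is counted from the minimum at the reactant end of the path. By bond order is meant the Wiberg bond order in the IAO basis.

Follow C2-S8 and C6-O7 along the path: 26% into the stretch of the path in which the bonds change, the electronic energy at B3LYP-D3(BJ)/def2-SVP in the gas phase stands at 17.4 kcal/mol above the minimum at the reactant end of the path; C2-S8 is 2.49 Å long (bond order 0.20), C6-O7 is 1.55 Å long (0.80).

Where does the transition state lie? The transition state lies at 43% of the stretch of the path in which the bonds change. The blind forecast that the transition state would be early does not hold: judged by how far the bond changes have come at the transition state, 46% on average (under 40% early, over 60% late), the transition state is central; the per cent of the stretch says where it lies on the way, which is another measure.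

How high is the climb to it? The calculation comes to a barrier of 23.6 kcal/mol in electronic energy above the minimum at the reactant end of the path at ωB97M-V/def2-TZVP//B3LYP-D3(BJ)/def2-SVP in the gas phase. The path's own figure is a barrier of 21.5 kcal/mol in electronic energy above the minimum at the reactant end of the path at B3LYP-D3(BJ)/def2-SVP in the gas phase. The blind forecast of 18.0 kcal/mol for the barrier in electronic energy above the minimum at the reactant end of the path at B3LYP-D3(BJ)/def2-SVP in the gas phase lies 3.5 kcal/mol under the calculated value.

Do C2-S8 and C6-O7 change together or one after the other? C2-S8 and C6-O7 are about equally far along at the transition state. C2-S8 reaches half of its change at 46% of the stretch of the path in which the bonds change, and C6-O7 reaches half of its change at 46% of that stretch. The blind forecast that C6-O7 would change before C2-S8 along the path stays open: the calculation does not settle it. On the shape of the path, the forecast that the path would run in one stage holds: the path runs in one stage.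

Beyond the transition state, look again at C2-S8 and C6-O7: 75% into the stretch of the path in which the bonds change, the electronic energy at B3LYP-D3(BJ)/def2-SVP in the gas phase stands at 13.4 kcal/mol above the minimum at the reactant end of the path; C2-S8 is 1.96 Å long (bond order 0.71), C6-O7 is 2.33 Å long (0.15).

The point at 75% of that stretch is not the path's end: its energy stands 11.1 kcal/mol above the minimum at the product end of the path. The calculation finds a reaction energy in electronic energy between the minima at the two ends of the path at B3LYP-D3(BJ)/def2-SVP in the gas phase that comes to 2.3 kcal/mol. Oxidised sulfur needs a larger basis than def2-SVP. This step's reaction energy is better taken from ωB97M-V/def2-TZVP, which on the same geometries gives -4.4 kcal/mol. In electronic energy the step is therefore downhill, not uphill.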